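`CC(C)[C:7]#[N+:3][O-:5].c1csc([C:9]#[CH:4])c1`

Question: in the ring closure between a nitrile oxide and a terminal alkyne, what does the group on C9 of the alkyne do to the barrier and to the transition state?

The single change is that group: a 2-thienyl ring in one member, a methoxy group in the other. The 2-thienyl member is drawn `CC(C)[C:7]#[N+:3][O-:5].c1csc([C:9]#[CH:4])c1>>CC(C)[c:7]1[n:3][o:5][c:9](-c2cccs2)[cH:4]1` and the methoxy member `CC(C)[C:7]#[N+:3][O-:5].CO[C:9]#[CH:4]>>CO[c:9]1[o:5][n:3][c:7](C(C)C)[cH:4]1`. The 2-thienyl ring is joined to C9 through a ring carbon next to sulfur, and the methoxy group is joined to C9 through its oxygen. Everything else is shared: the partner `CC(C)[C:7]#[N+:3][O-:5]` carries an isopropyl group on C7, and C4 of the alkyne carries a hydrogen.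

Two bonds form in the step. C7-C4 forms at the terminal alkyne carbon, and O5-C9 forms at the carbon that holds the group. The change sits directly on an atom that gains a bond. C7, N3, O5, C9 and C4 end up as a five-membered ring, with the group on C9 beside the ring oxygen.

Two things are open. How high is the barrier for each member? What differs between the two transition states, bond by bond and atom by atom?

The setting, unless another is named: electronic energy, ωB97M-V/def2-TZVP//B3LYP-D3(BJ)/def2-SVP, the gas phase, with a barrier measured from the separated molecules. For this pair, from the methoxy member to the 2-thienyl member the barrier in electronic energy above the separated molecules at ωB97M-V/def2-TZVP//B3LYP-D3(BJ)/def2-SVP in the gas phase goes up by 1.4 kcal/mol, from 13.2 kcal/mol to 14.6 kcal/mol. A second look at the pair comes from the energies of the optimised geometries: the barrier in electronic energy above the separated molecules at B3LYP-D3(BJ)/def2-SVP in the gas phase for the methoxy member, 7.8 kcal/mol, is lower than that for the 2-thienyl member, 9.6 kcal/mol. Where does each step end? The reaction energy in electronic energy between the separate, relaxed molecules of the two sides at ωB97M-V/def2-TZVP//B3LYP-D3(BJ)/def2-SVP in the gas phase for the methoxy member, -94.6 kcal/mol, is lower than that for the 2-thienyl member, -85.0 kcal/mol.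

Now the transition states. By bond order is meant the Wiberg bond order in the IAO basis, by charge the IAO charge, at B3LYP-D3(BJ)/def2-SVP. The transition state is early in both members. The bond at the changed carbon is O5-C9, and the bond at its neighbour is C7-C4. How far has each of them come in each member? The two members are about the same in the share of its change in bond order that C7-C4 has made, the share of its change in bond order that O5-C9 has made and the charge on C7, all at the transition state.

Next come the charges, beginning at C9, the carbon that holds the group. Here the charge on C9 at the transition state of the methoxy member, 0.19 e, is more positive than that at the transition state of the 2-thienyl member, -0.01 e. The neighbouring alkyne carbon is C4, and the charge on C4 at the transition state of the methoxy member, -0.33 e, is more negative than that at the transition state of the 2-thienyl member, -0.25 e. The oxygen bonding to C9 is O5, and the charge on O5 at the transition state of the 2-thienyl member, -0.34 e, is more positive than that at the transition state of the methoxy member, -0.39 e.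

Does the charge on O5 at the transition state go along with the barrier in this pair?

In this pair the lower barrier in electronic energy above the separated molecules at ωB97M-V/def2-TZVP//B3LYP-D3(BJ)/def2-SVP in the gas phase goes with the more negative charge on O5 at the transition state.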